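The bonds to be made and broken all stand in the drawn reaction, `O=C(C(F)(F)F)[C:7]1=C[CH:3]=[CH:4][CH2:11][CH2:8]1.N#C/[CH:2]=[CH:10]/C#N>>O=C(C(F)(F)F)[c:7]1c[cH:3][cH:4][cH:11][cH:8]1.N#C[CH2:2][CH2:10]C#N`: C11-H11 and C8-H8 break, H11-C2 and H8-C10 form. Take the left-hand molecule, `O=C([C:7]1=C[CH:3]=[CH:4][CH2:11][CH2:8]1)C(F)(F)F`, as a synthetic chemist reads it. It is a six-membered carbon ring with a trifluoroacetyl group on C7. C7 has a double bond to an unlabelled ring carbon, that carbon is joined to C3, and C3 and C4 share the other double bond. C4 is joined to C11, C11 to C8, and C8 back to C7. C11 and C8 are the two saturated ring carbons, neighbours, each a methylene group, and each gives up one hydrogen: H11 from C11, H8 from C8.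

The other molecule, `N#C/[CH:2]=[CH:10]/C#N`, is a two-carbon alkene. C2 and C10 share the double bond, and each of them bears one cyano group. This alkene is the receiver: H11 goes to C2 and H8 goes to C10, one hydrogen on each alkene carbon, in the same step.

Now the two ends of the arrow. The ring comes out as the phenyl ring of the ketone `O=C([c:7]1c[cH:3][cH:4][cH:11][cH:8]1)C(F)(F)F`, with the trifluoroacetyl group still on C7. The alkene comes out as the saturated dinitrile `N#CCCC#N`, a two-carbon chain with a cyano group on each end. Neither carbon skeleton is cut, and no carbon-carbon bond joins the two molecules at either end. Everything that happens is two hydrogens changing hands, with the ring and the alkene rearranging their double bonds to match. How high is the saddle point for this handover?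

Each number in a solvent rests on single points at the gas-phase geometries, in electronic energy at B3LYP-D3(BJ)/def2-SVP, and is set against the gas phase; the barrier is counted from the complex of the two partners; up to 0.5 kcal/mol counts as about the same. For the transfer of the two hydrogens the calculation finds a barrier of 32.3 kcal/mol in the gas phase. With the conductor-like model, acetonitrile lowers the barrier by 5.7 kcal/mol; toluene lowers it by 3.0 kcal/mol. With SMD, acetonitrile lowers the barrier by 5.7 kcal/mol; toluene lowers it by 2.1 kcal/mol. Between the conductor-like model and SMD the barrier differs most for toluene: by 0.9 kcal/mol, SMD's being the higher. Charges are IAO charges. The named atoms are C2 and C10 of the alkene, C3, C4, C7, C8 and C11 of the ring, and the hydrogens H8 and H11: at them C11-H11 and C8-H8 break, H11-C2 and H8-C10 form, C2-C10 drops to a single bond, C11-C8, C11-C4 and C8-C7 gain double-bond character, and C3-C4 goes from a drawn double bond to a bond of the phenyl ring. The named atoms bear about as much charge, whatever its sign, at the transition state as at the reactant end of the path. In every 100 steps computed alike whose named atoms bear about as much charge, signs aside, at the transition state, acetonitrile in the conductor-like model lowers the barrier in 46, raises it in 18 and leaves it about the same in 36: this step belongs to the 46 with the lower barrier; in SMD acetonitrile lowers this step's barrier. With the geometries unchanged, a better level, ωB97M-V/def2-TZVP, gives this step a gas-phase barrier of 39.3 kcal/mol.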